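`Cc1cc(=O)c([C:3](C)=[O:2])c(Nc2ccc(F)cc2)o1.[FeH2:4]<-1<-2(<-[C-]#[O+])<-[P:1](C(C)C)(CC[NH:6]1CC[P]2(C(C)C)C(C)C)C(C)C`

Colleague, start with the organic partner, an acetyl pyranone whose ring also carries a methyl group, a ketone and a fluorophenylamino group. The drawing gives it no bond to iron. Its acetyl carbon is C3, bonded to a methyl group, to the ring and to O2. Here is the step, from that pyranone and an iron dihydride to an alkoxide and an iron cation: `Cc1cc(=O)c([C:3](C)=[O:2])c(Nc2ccc(F)cc2)o1.[FeH2:4]<-1<-2(<-[C-]#[O+])<-[P:1](C(C)C)(CC[NH:6]1CC[P]2(C(C)C)C(C)C)C(C)C>>Cc1cc(=O)c([C@@H:3](C)[O-:2])c(Nc2ccc(F)cc2)o1.[FeH+:4]<-1<-2(<-[C-]#[O+])<-[P](CC[NH:6]2CC[P:1]1(C(C)C)C(C)C)(C(C)C)C(C)C`.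

Behind geometries and energies stands a neural network potential, OrbMol v2. Now read the metal. In the starting complex Fe4 holds carbon monoxide and an amine pincer with two diisopropylphosphino arms. Ethylene bridges join N6 to each phosphorus, P1 among them, and N6 also bonds to Fe4 and H6. H4a and H4b both sit on Fe4 as hydrides.

Now the atoms that move. As the drawing has it, C3-H4b forms, and Fe4-H4b breaks. The drawing shows a hydride transfer from iron to a carbonyl carbon, which gives an ion pair. In the final drawing C3 carries the former H4b, O2 bears the negative charge, and Fe4 bears the positive charge and keeps H4a.

The drawing leaves several things open. How do the partners lie in the first minimum? At the start the two drawn molecules make up a single complex. Which spin state applies? The complex was taken as a singlet throughout. Does H6 travel as well? H6 stays on N6, and at the end it holds O2 in an ion pair, and its own move was not followed. What becomes of H4b and iron in the second minimum? At the end H4b still bridges to Fe4, though no bond is drawn. Which shapes can we quote? No bond lengths are given for the start and the end, as too few were checked.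

The geometry we do have describes the hydride in flight. C3-H4b is 1.63 Å in the transition structure, and Fe4-H4b is 1.66 Å in the transition structure. O2-C3 is 1.25 Å at the transition state, and O2···H6 is 2.01 Å at the transition state. N6-H6 is 1.03 Å in the transition state. Fe4-H4a comes to 1.54 Å at the saddle, and Fe4-P1 measures 2.21 Å in the transition state. Fe4-N6 is 2.07 Å in the transition state.

On to the energies. OrbMol v2 approximates ωB97M-V/def2-TZVPD, and a small network trained at this level on like steps corrected its electronic energies. Zero-point energy is not part of the electronic energies, while a hydrogen moves in this step. Barriers are counted from the starting minimum, as gas-phase electronic energy. The forward step faces a 13.2 kcal/mol barrier. Just one starting arrangement and conformer of the partners was followed. Counted from the start, the final form is 7.6 kcal/mol higher, and the second minimum faces 5.6 kcal/mol for the reverse step. Just this one step of the cycle was calculated.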